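`Clc1cccc([N:6]=[N+:2]=[N-:5])c1.C=CC(=O)[CH:7]=[CH2:9]`

We start with what sits on the reacting atoms. N6 of the azide carries a phenyl ring with a chlorine at the meta position, N2 is the central nitrogen, and N5 is the open end. On the other partner, C7 carries the ketone carbonyl, which bears a second vinyl group on its far side, and C9 is a bare methylene end. Let us write the step out: `Clc1cccc([N:6]=[N+:2]=[N-:5])c1.C=CC(=O)[CH:7]=[CH2:9]>>C=CC(=O)[C@@H:7]1[N:6](c2cccc(Cl)c2)[N:2]=[N:5][CH2:9]1`.

As drawn, from left to right, this step is a 1,3-dipolar cycloaddition of an azide to an alkene.

N6-C7 forms and N5-C9 forms in the same step, and the reacting atoms close a ring of five. The saddle point is s-cis: the carbonyl oxygen lies on the same side of its bond to C7 as the double bond C7-C9.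

What should the climb cost? The forecaster reasoned that the ketone on the reacting double bond would make the addition easier than with a plain alkene. It expected the chlorine to work slightly against that effect. It also expected the s-cis path to add some cost by bringing the carbonyl and the second vinyl group closer to the azide. The forecaster reasoned that the linear azide would have to bend and lose some delocalization, which should keep the barrier from vanishing. For the far end, it reasoned that exchanging two pi bonds for two sigma bonds and a ring should release plenty of energy, but that the azo linkage and the lost enone conjugation should keep the release moderate.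

Before any energy goes on the board, we fix the convention: the level is ωB97M-V/def2-TZVP//B3LYP-D3(BJ)/def2-SVP in the gas phase, the energies are given in electronic energy and a barrier is counted from the separated molecules, unless something else is named. The climb to the saddle point comes out as a barrier of 15.5 kcal/mol at ωB97M-V/def2-TZVP//B3LYP-D3(BJ)/def2-SVP in the gas phase, in electronic energy, above the separated molecules. The blind forecast of 18.5 kcal/mol for the barrier in electronic energy above the separated molecules at ωB97M-V/def2-TZVP//B3LYP-D3(BJ)/def2-SVP in the gas phase proved 3.0 kcal/mol too high.

Now we walk through the kinds of energy for this same saddle point. Next on the board stands a barrier of 16.6 kcal/mol at ωB97M-V/def2-TZVP//B3LYP-D3(BJ)/def2-SVP in the gas phase, in electronic energy with zero-point energy, above the separated molecules. The enthalpy of activation is the heat content of the saddle point minus that of the separated reactants, with their thermal motion included. Here we write a barrier of 16.1 kcal/mol at ωB97M-V/def2-TZVP//B3LYP-D3(BJ)/def2-SVP in the gas phase, in enthalpy, above the separated molecules. Then comes a barrier of 29.2 kcal/mol at ωB97M-V/def2-TZVP//B3LYP-D3(BJ)/def2-SVP in the gas phase, in free energy (harmonic, 1 atm), above the separated molecules. Beside it we put a barrier of 30.4 kcal/mol at ωB97M-V/def2-TZVP//B3LYP-D3(BJ)/def2-SVP in the gas phase, in free energy (low modes after Grimme, 1 atm), above the separated molecules. Changing the standard state gives a barrier of 27.3 kcal/mol at ωB97M-V/def2-TZVP//B3LYP-D3(BJ)/def2-SVP in the gas phase, in free energy (harmonic, 1 M), above the separated molecules. Its partner is a barrier of 28.5 kcal/mol at ωB97M-V/def2-TZVP//B3LYP-D3(BJ)/def2-SVP in the gas phase, in free energy (low modes after Grimme, 1 M), above the separated molecules.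

Now the level of theory. Keeping the structures of the saddle point and of the minima on both sides as B3LYP-D3(BJ)/def2-SVP gave them, the barrier in electronic energy above the separated molecules in the gas phase is 9.3 kcal/mol at B3LYP-D3(BJ)/def2-SVP, 18.0 kcal/mol at M06-2X/def2-TZVP, 9.0 kcal/mol at PBE0-D3(BJ)/def2-SVP, 13.8 kcal/mol at ωB97X-D/def2-SVP and 15.5 kcal/mol at ωB97M-V/def2-TZVP. Taking the comparisons one at a time, from B3LYP-D3(BJ)/def2-SVP to M06-2X/def2-TZVP//B3LYP-D3(BJ)/def2-SVP the barrier, counted from the separated molecules, rises by 8.7 kcal/mol; both barriers are in electronic energy in the gas phase. Likewise, from B3LYP-D3(BJ)/def2-SVP to ωB97X-D/def2-SVP//B3LYP-D3(BJ)/def2-SVP the barrier, counted from the separated molecules, rises by 4.5 kcal/mol; both barriers are in electronic energy in the gas phase. For the third pair, from B3LYP-D3(BJ)/def2-SVP to PBE0-D3(BJ)/def2-SVP//B3LYP-D3(BJ)/def2-SVP the barrier, counted from the separated molecules, moves by 0.3 kcal/mol: the two values count as about the same; both barriers are in electronic energy in the gas phase.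

So where does the step lead? The path ends at a -21.1 kcal/mol reaction energy at ωB97M-V/def2-TZVP//B3LYP-D3(BJ)/def2-SVP in the gas phase, in electronic energy, between the minima at the two ends of the path. We also note a -16.1 kcal/mol reaction energy at B3LYP-D3(BJ)/def2-SVP in the gas phase, in electronic energy, between the minima at the two ends of the path. The two sides show a -30.5 kcal/mol reaction energy at ωB97M-V/def2-TZVP//B3LYP-D3(BJ)/def2-SVP in the gas phase, in electronic energy, between the separate, relaxed molecules of the two sides. The blind forecast of -25.0 kcal/mol for the reaction energy in electronic energy between the separate, relaxed molecules of the two sides at ωB97M-V/def2-TZVP//B3LYP-D3(BJ)/def2-SVP in the gas phase proved 5.5 kcal/mol too high.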